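How high is the barrier of `CC(C)(C)[N:5]=[N+:8]=[N-:4].N#CC[CH:3]=[CH2:2]>>CC(C)(C)[N:5]1[N:8]=[N:4][C@@H:3](CC#N)[CH2:2]1`, how long are the two forming bonds at the transition state, and where on the path does that transition state stand? On seeing these structures the forecaster reasoned that the azide would add across the double bond of the alkene. As drawn, from left to right, this step is a 1,3-dipolar cycloaddition of an azide to an alkene. Partner A is `CC(C)(C)[N:5]=[N+:8]=[N-:4]`, which bears N4, N5 and N8, and partner B is `[CH2:2]=[CH:3]CC#N`, which bears C2 and C3.

Partner A is a chain of three nitrogens: N5 carries the tert-butyl group, N8 in the middle bears the formal positive charge and N4 at the end bears the formal negative charge. Partner B has its double bond between C3 and C2, where C2 is the methylene end and C3 carries the cyanomethyl group. In the drawn product N5 is joined to C2 and N4 to C3, and a ring of five atoms closes through N5, N8, N4, C3 and C2. N5-C2 and N4-C3 are the new bonds, C2-C3 drops to a single bond and N5-N8 drops to a single bond.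

The forecaster judged that the cyanomethyl group on C3 would do little to activate the double bond. It reasoned that this group would act only weakly through one saturated carbon. The forecaster inferred that the addition should be slow. It guessed one firm value for the barrier on that reasoning. The forecaster pictured N5 as the nucleophilic nitrogen and C2 as the open terminal carbon. It expected the tert-butyl group to help N5-C2 slightly. It expected N5-C2 to be the shorter and further developed bond at the transition state and N4-C3 to trail at the substituted carbon. The forecaster reasoned that the reaction should release a fair amount of energy, since two strong sigma bonds would form at the cost of two pi bonds. It expected both forming bonds to stay long beside their final single-bond lengths, and it judged the transition state to be early.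

Now to the optimised structure, where the reacting atoms form a ring of five atoms. The forming bond to the methylene end comes out with an N5-C2 distance of 2.12 Å at the transition state. The forecast of 2.10 Å for N5-C2 turned out 0.02 Å too short, which counts as a hit. At the carbon carrying the cyanomethyl group the calculation has an N4-C3 distance of 2.13 Å. The forecast of 2.30 Å for N4-C3 turned out 0.17 Å too long. For scale, the same bonds stand at an N5-C2 distance of 1.47 Å at the product end of the path and an N4-C3 distance of 1.49 Å.

The electronic side of the saddle point comes next. By bond order is meant the Wiberg bond order in the IAO basis, by charge the IAO charge, at B3LYP-D3(BJ)/def2-SVP. The two new bonds carry a bond order of 0.36 for N5-C2 at the transition state and a bond order of 0.37 for N4-C3. The three bonds present from the start carry a bond order of 1.46 for N5-N8, a bond order of 1.54 for C2-C3 and a bond order of 2.06 for N8-N4. The saddle point also has a synchronicity of 0.99 at the transition state. Along the way, along the path the bonds change in one stage. N4-C3 and N5-C2 are about equally far along at the transition state: on average the two forming bonds stand at 37% of their change in bond order at the transition state. Now the position of the saddle point. The blind forecast that the transition state would be early holds: the saddle point is early.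

For the frontier orbitals, the gap from the HOMO of partner B to the LUMO of partner A at B3LYP-D3(BJ)/def2-SVP, 7.1 eV, is larger than the gap from the HOMO of partner A to the LUMO of partner B at B3LYP-D3(BJ)/def2-SVP, 6.7 eV.

The energies close the answer. Unless something else is named, an energy here is an enthalpy at B3LYP-D3(BJ)/def2-TZVP on geometries from B3LYP-D3(BJ)/def2-SVP in the gas phase and a barrier is counted from the separated molecules. The calculation sets the whole step at a reaction energy of -17.9 kcal/mol in enthalpy between the separate, relaxed molecules of the two sides at B3LYP-D3(BJ)/def2-TZVP//B3LYP-D3(BJ)/def2-SVP in the gas phase. Split into distortion and interaction, the 22.0 kcal/mol of electronic energy to distort partner A, the 7.8 kcal/mol of electronic energy to distort partner B and the electronic interaction energy of -18.6 kcal/mol between them add up to the barrier of 11.2 kcal/mol in electronic energy above the separated molecules at B3LYP-D3(BJ)/def2-SVP in the gas phase. On the height of the climb, with the saddle point and the minima on both sides kept as optimised at B3LYP-D3(BJ)/def2-SVP, the barrier in enthalpy above the separated molecules in the gas phase comes to 11.8 kcal/mol at B3LYP-D3(BJ)/def2-SVP, 10.8 kcal/mol at B3LYP-D3(BJ)/6-31G(d), 17.3 kcal/mol at M06-2X/6-311+G(d,p), 20.6 kcal/mol at M06-2X/def2-TZVP and 16.4 kcal/mol at B3LYP-D3(BJ)/def2-TZVP. The blind forecast of 21.0 kcal/mol for the barrier in enthalpy above the separated molecules at B3LYP-D3(BJ)/def2-TZVP//B3LYP-D3(BJ)/def2-SVP in the gas phase turned out 4.6 kcal/mol too high. On the same geometries the more reliable ωB97M-V/def2-TZVP gives this step a reaction energy of -27.4 kcal/mol in enthalpy.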